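Notes to self on one step. The forecaster could see the structures, the two bonds that change, the level and the medium. It could see no number of the calculation. The reaction as drawn is `C1(CC1)C[N:3]1Cc2cc(ccc2CC1)OC(N1CCOCC1)=O.c1c(F)ccc(c1)[CH2:4][Br:5]>>O=C(Oc1ccc2c(c1)C[N@+:3](CC1CC1)([CH2:4]c1ccc(F)cc1)CC2)N1CCOCC1.[Br-:5]`. The drawing shows a halide displacement at carbon by a tertiary amine.

Reading the drawing: N3 is a ring nitrogen of the substrate and also carries a cyclopropylmethyl group. C4 is the benzylic carbon of the fluorobenzyl bromide, bonded to Br5. N3-C4 forms and C4-Br5 breaks. Two neutral reactants stand on the left. On the right stand a cation, with the formal positive charge on N3, and a bromide anion.

The forecaster reasoned that the transition state would have to pay for that charge separation itself. It reasoned that only the attraction within the ion pair would offset this cost. Bromide was expected to be a good leaving group, and the aromatic ring was expected to stabilise C4 in the transition structure. The forecaster judged N3 to be a fairly basic amine. It expected the binding between the two reactants to be partly lost at the transition state, which would raise the barrier. The forecaster expected C4-Br5 to be strongly stretched at the transition state, because the charges would have to separate before the energy turned over. It expected N3-C4 to stay considerably longer at the saddle point than in the product, since a loose benzylic carbon would favour that.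

Now the calculation. The energies and coordinates were obtained with a neural network potential named OrbMol v2. Barriers count from the complex of the two partners, in gas-phase electronic energy, if nothing else is said. For this step the calculation returns a barrier that comes to 29.2 kcal/mol. The blind forecast of 22.0 kcal/mol for the barrier ended up 7.2 kcal/mol too low. One starting conformer lies behind the barrier.

Next, the forming bond. The optimised transition state has N3-C4 measuring 1.99 Å in the transition structure. The forecast of 2.10 Å for N3-C4 turned out 0.11 Å too long. The product has N3-C4 measuring 1.53 Å at the path's end.

Then the saddle point as a whole. GFN2-xTB gave both the charges and the Wiberg bond orders. The transition state carries an N3-C4 bond order of 0.36 at the saddle point beside a C4-Br5 bond order of 0.43. The substrate has given up charge at the saddle point, and the fluorobenzyl bromide has taken up charge at the transition state. The geometry at the reacting carbon has N3-C4-Br5 at 158° at the saddle point.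

Last, the bond that breaks. The reactant has C4-Br5 measuring 1.97 Å at the reactant end. The transition state has C4-Br5 at 2.62 Å in the transition state. The guess of 2.55 Å for C4-Br5 ended up 0.07 Å too short. The potential imitates ωB97M-V with def2-TZVPD.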